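Question: for the cycloaddition `Cl[C:8]#[N+:3][O-:7].COC(=O)[C:5](CO)=[CH2:9]>>COC(=O)[C@:5]1(CO)[O:7][N:3]=[C:8](Cl)[CH2:9]1`, follow the reaction along its computed path and say where the transition state lies, how high it is, and in what order the two new bonds are made.

The ring in which the bonds change has five atoms: C8, N3 and O7 of the first partner, C5 and C9 of the second. The first partner is `Cl[C:8]#[N+:3][O-:7]`, a chain of three atoms in which C8 bears a chlorine, N3 a formal positive charge and O7 a formal negative charge. The second partner is `COC(=O)[C:5](CO)=[CH2:9]`, an alkene. Its end C9 is a methylene group, and its other end C5 carries both the methyl ester group and the hydroxymethyl group. The product `COC(=O)[C@:5]1(CO)[O:7][N:3]=[C:8](Cl)[CH2:9]1` is a ring with the chlorine still on C8 and with C5 as a stereocentre bound to four different neighbours.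

Reading the two sides of the equation against each other gives the list of changes. C8-C9 forms and O7-C5 forms, so two new bonds close the ring. The bond C8-N3, drawn triple in the reactant, drops to a double bond. The bond C9-C5 drops to a single bond. No bond is drawn as broken.

Three things are open. Where on the path does the energy reach its top? How high is that top? Do the carbon-carbon bond and the carbon-oxygen bond grow side by side, or one after the other?

Two conventions are needed for the answer. For the energies, barriers are counted from the complex of the two partners; unless something else is named they are given in electronic energy, in the gas phase, at B3LYP-D3(BJ)/def2-SVP. For the bonding, charges are IAO charges and bond orders are Wiberg bond orders in the IAO basis.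

The walk begins at the reactant end of the path, and the things to look at there are the two gaps that have to close, from C8 to C9 and from O7 to C5. In the calculation, at 3% of the stretch of the path in which the bonds change the electronic energy at B3LYP-D3(BJ)/def2-SVP in the gas phase is 5.3 kcal/mol above the complex of the two partners, with C8-C9 at 2.55 Å (bond order 0.07), O7-C5 at 2.70 Å (0.04).

The next matter is the top of the profile and its place. According to the computed path, the transition state lies at 24% of the stretch of the path in which the bonds change. The top itself amounts to a 7.8 kcal/mol barrier in electronic energy above the complex of the two partners at B3LYP-D3(BJ)/def2-SVP in the gas phase. A single-point energy on the same geometries yields a 10.6 kcal/mol barrier in electronic energy above the complex of the two partners at ωB97M-V/def2-TZVP//B3LYP-D3(BJ)/def2-SVP in the gas phase.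

Beyond the top, the same two contacts are worth a second reading, now on the product side of the summit, with an eye on the length and the bond order of each. The optimised path shows that at 49% of the stretch of the path in which the bonds change the electronic energy at B3LYP-D3(BJ)/def2-SVP in the gas phase is 0.6 kcal/mol below the complex of the two partners, with C8-C9 at 1.87 Å (bond order 0.67), O7-C5 at 2.29 Å (0.37).

What remains is the question of sequence between the two ring-closing bonds. As for that sequence, along the path O7-C5 lags behind C8-C9.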